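`C[CH:2]=[C:9]=O.Fc1ccc([CH:8]=[O:1])cc1`

Two new bonds have to be made here: C2-C8 forms and C9-O1 forms. Two others stay in place: C2-C9 drops to a single bond and C8-O1 drops to a single bond. The partners are `C[CH:2]=[C:9]=O`, whose linked carbons are C2 and C9, and the aldehyde `[O:1]=[CH:8]c1ccc(F)cc1`, whose carbonyl group is C8 and O1. C2 carries the methyl group and C8 carries the fluorophenyl ring. Joining them gives the product `C[C@@H:2]1[C:9](=O)[O:1][C@@H:8]1c1ccc(F)cc1`, a ring of four atoms, C2, C9, O1 and C8, in which C9 keeps its own oxygen as a carbonyl group.

The saddle point between the two sides and the minima on both sides were optimised at B3LYP-D3(BJ)/def2-SVP in the gas phase. Every other level here is a single point on those geometries. For anyone planning this reaction, a few things are open. How high is the barrier? How far does that number differ when the same structures go through another level? And how much energy lies between the two sides of the step?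

Energies are given in electronic energy at B3LYP-D3(BJ)/def2-SVP in the gas phase, unless something else is named, and a barrier is counted from the separated molecules. Start with what each change of level does. Take the two levels that share a basis set. In electronic energy in the gas phase, the change from B3LYP-D3(BJ)/def2-SVP to B3LYP/6-31G(d)//B3LYP-D3(BJ)/def2-SVP raises the barrier, counted from the separated molecules, by 4.7 kcal/mol. Beside that, in electronic energy in the gas phase, the change from B3LYP-D3(BJ)/def2-SVP to B3LYP-D3(BJ)/6-31G(d)//B3LYP-D3(BJ)/def2-SVP lowers the barrier, counted from the separated molecules, by 1.1 kcal/mol. A third level has another method name and another basis set. In electronic energy in the gas phase, the change from B3LYP-D3(BJ)/def2-SVP to PBE0-D3(BJ)/def2-TZVP//B3LYP-D3(BJ)/def2-SVP moves the barrier, counted from the separated molecules, by 0.1 kcal/mol, which counts as about the same. Two levels remain, with names that start alike and the basis set of the third. In electronic energy in the gas phase, the change from B3LYP-D3(BJ)/def2-SVP to ωB97M-V/def2-TZVP//B3LYP-D3(BJ)/def2-SVP raises the barrier, counted from the separated molecules, by 6.1 kcal/mol. For its neighbour, in electronic energy in the gas phase, the change from B3LYP-D3(BJ)/def2-SVP to ωB97X-D/def2-TZVP//B3LYP-D3(BJ)/def2-SVP raises the barrier, counted from the separated molecules, by 7.6 kcal/mol.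

Now the barriers themselves, in the same order. On the geometries optimised at B3LYP-D3(BJ)/def2-SVP, the saddle point's and those of the minima on both sides, the barrier in electronic energy above the separated molecules in the gas phase comes to 18.5 kcal/mol at B3LYP-D3(BJ)/def2-SVP, 23.2 kcal/mol at B3LYP/6-31G(d), 17.4 kcal/mol at B3LYP-D3(BJ)/6-31G(d), 18.6 kcal/mol at PBE0-D3(BJ)/def2-TZVP, 24.5 kcal/mol at ωB97M-V/def2-TZVP and 26.1 kcal/mol at ωB97X-D/def2-TZVP.

The other end of the step comes next, with the ring product against the two separate partners. The starting count is a reaction energy of -29.2 kcal/mol in electronic energy between the separate, relaxed molecules of the two sides at B3LYP-D3(BJ)/def2-SVP in the gas phase. The first of the single points brings a reaction energy of -23.8 kcal/mol in electronic energy between the separate, relaxed molecules of the two sides at B3LYP/6-31G(d)//B3LYP-D3(BJ)/def2-SVP in the gas phase. The second carries a reaction energy of -30.0 kcal/mol in electronic energy between the separate, relaxed molecules of the two sides at B3LYP-D3(BJ)/6-31G(d)//B3LYP-D3(BJ)/def2-SVP in the gas phase. The third stands at a reaction energy of -33.1 kcal/mol in electronic energy between the separate, relaxed molecules of the two sides at PBE0-D3(BJ)/def2-TZVP//B3LYP-D3(BJ)/def2-SVP in the gas phase. The fourth comes out with a reaction energy of -31.0 kcal/mol in electronic energy between the separate, relaxed molecules of the two sides at ωB97M-V/def2-TZVP//B3LYP-D3(BJ)/def2-SVP in the gas phase. The last single point has a reaction energy of -30.0 kcal/mol in electronic energy between the separate, relaxed molecules of the two sides at ωB97X-D/def2-TZVP//B3LYP-D3(BJ)/def2-SVP in the gas phase.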